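Question: how does dihydrogen add across the conjugated chain of `[H]/N=C/C(C)=C/N`, where on the path does the transition state lie, and how high is the barrier?

Start with the groups as drawn. The labelled reaction is `[H]/[N:1]=[CH:8]/[C:4](C)=[CH:6]/N.[H][H]>>C/[C:4](=[CH:8]/[NH2:1])[CH2:6]N`. N1 is an imine nitrogen that carries one hydrogen and is doubly bonded to C8. C8 is joined to C4, which bears a methyl group. C4 is doubly bonded to C6, and C6 carries an amino group. The chain N1, C8, C4, C6 is thus a run of four atoms with a double bond at each end. The second reactant is `[H][H]`, with the atoms Ha and Hb.

Next, the bonds. C6-Hb forms and N1-Ha forms, while Ha-Hb breaks. N1-C8 drops to a single bond, C6-C4 drops to a single bond, and C4-C8 rises to a double bond. The product is `C/C(=C/N)CN`. The four chain atoms and the two hydrogens make up the reacting atoms, and at the transition state they form a ring of six atoms.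

What would one expect from the structures alone? The forecaster reasoned that a cyclic transfer of six electrons would pass through one transition state, so it expected a path in one stage with no intermediate. The forecaster argued that the amino group on C6 should push electron density along the chain onto N1, so that N1 would be the basic end. It reasoned that Ha would go to N1 as a protic hydrogen and that Hb would reach C6 in a hydridic sense. N1-Ha was therefore expected to change before C6-Hb. On the height of the climb, the forecaster thought that breaking Ha-Hb would be the main cost, and it expected the cyclic arrangement and the polarised chain to ease that cost. The forecaster judged that Ha-Hb would have to be stretched while the new bonds would be uneven, so it expected a central transition state.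

Now the path itself, with two conventions set down beforehand. For the energies, the level is B3LYP-D3(BJ)/def2-SVP in the gas phase and the energies are given in electronic energy, unless something else is named; a barrier is counted from the complex of the two partners. For the bonds, the bond orders are of Wiberg's kind, in the IAO basis and the charges are IAO charges.

The place to look near the top of the profile is the pair of hydrogens between N1 and C6: 52% into the stretch of the path in which the bonds change, the electronic energy at B3LYP-D3(BJ)/def2-SVP in the gas phase stands at 24.9 kcal/mol above the complex of the two partners; C6-Hb is 1.85 Å long (bond order 0.24), N1-Ha is 1.34 Å long (0.41), Ha-Hb is 0.96 Å long (0.51). The location of the saddle point comes next: the transition state comes at 55% of the stretch of the path in which the bonds change. The blind forecast that the transition state would be central holds: judged by how far the bond changes have come, the transition state is central.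

Then look at the product end, where Hb sits at C6 and Ha at N1: 97% into the stretch of the path in which the bonds change, the electronic energy at B3LYP-D3(BJ)/def2-SVP in the gas phase stands at 5.2 kcal/mol below the complex of the two partners; C6-Hb is 1.25 Å long (bond order 0.85), N1-Ha is 1.03 Å long (0.87), Ha-Hb is 1.57 Å long (0.04). On the course of the bond changes, the blind forecast that the path would run in one stage holds: along the path the bonds change in one stage. Now the sequence of the two new bonds. The forecast that N1-Ha would change before C6-Hb along the path has the numbers leaning in its favour: they put N1-Ha ahead, though not by enough on every measure for a firm call.

Last comes the height. At the saddle point the calculation finds a barrier of 25.1 kcal/mol in electronic energy above the complex of the two partners at B3LYP-D3(BJ)/def2-SVP in the gas phase. A single-point energy on the same geometry yields a barrier of 29.3 kcal/mol in electronic energy above the complex of the two partners at ωB97M-V/def2-TZVP//B3LYP-D3(BJ)/def2-SVP in the gas phase. The blind forecast of 35.0 kcal/mol for the barrier in electronic energy above the complex of the two partners at B3LYP-D3(BJ)/def2-SVP in the gas phase lies 9.9 kcal/mol over the calculated value.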